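`C[C:2]1(C)[CH:3]=[CH:4][C:6](c2ccccc2)=[CH:7][S:9]1`

Which bonds are made and broken among S9, C2, C3, C4, C6 and C7 can be read from the drawn reaction: `C[C:2]1(C)[CH:3]=[CH:4][C:6](c2ccccc2)=[CH:7][S:9]1>>C[C:2](C)=[CH:3]/[CH:4]=[C:6](/c1ccccc1)[CH:7]=[S:9]`. As drawn, from left to right, this step is a six-electron ring opening of a 2H-thiopyran, in which the bond from sulfur to the saturated ring carbon breaks, to an open-chain thiocarbonyl compound with a cis middle double bond. The six-membered ring of the reactant runs through S9, C2, C3, C4, C6 and C7 in that sequence. C2 bears two methyl groups in addition to its ring bonds to S9 and C3. C3 and C4 each carry one hydrogen and share a double bond. C6 bears a phenyl group and shares a double bond with C7, which carries one hydrogen and is singly bonded to S9. S9-C2 breaks, and no new bond joins two atoms that were apart. S9-C7 rises to a double bond, and S9 is left bonded to C7 alone, at the end of the chain. C2-C3 rises to a double bond, which makes C2 a chain end with two methyl groups. C4-C6 rises to a double bond, with the phenyl group on C6. C3-C4 and C6-C7 each drop to a single bond. The geometries come from B3LYP-D3(BJ)/def2-SVP; the barriers, electronic energies in the gas phase, count from the reactant at its lowest located minimum. This step's barrier is 23.8 kcal/mol at B3LYP-D3(BJ)/def2-SVP and 24.1 kcal/mol at B3LYP-D3(BJ)/def2-TZVP: it moves by +0.3 kcal/mol. Its class, 290 steps computed alike, has a median of +0.3 kcal/mol for that change, with eight of ten from +0.1 kcal/mol to +0.7 kcal/mol: this step lies inside that span. The class's median move, +0.3 kcal/mol, is slight, and the allowance is what counts; for a next step of this class computed alike, add the class's median to its barrier at B3LYP-D3(BJ)/def2-SVP and allow 0.4 kcal/mol either way for the barrier at B3LYP-D3(BJ)/def2-TZVP: it held in eight of ten or more of these steps. Left as it stands, this step's 23.8 kcal/mol at B3LYP-D3(BJ)/def2-SVP lies 0.3 kcal/mol from its barrier at B3LYP-D3(BJ)/def2-TZVP; after the median is added the sum, 24.1 kcal/mol, stands 0.0 kcal/mol away, within the allowance. This step belongs to the 290 steps counted. B3LYP-D3(BJ)/def2-TZVP puts this step's barrier too low: on the same geometries ωB97M-V/def2-TZVP gives 32.0 kcal/mol.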